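`C1COC(/[C:7](=[O+:6]/[O-:9])[CH:3]2OCCO2)O1`

A: H3-O9 has to form and H3-C3 has to break. The step as drawn is `C1COC(/[C:7](=[O+:6]/[O-:9])[CH:3]2OCCO2)O1>>C1COC([C:7]([O:6][OH:9])=[C:3]2OCCO2)O1`.

B: Those two bonds alone do not turn the left side into the right side. Give me the rest of the change.

A: C3-C7 rises to a double bond and C7-O6 drops to a single bond. On the left O6 bears the formal plus charge and O9 the formal minus charge. On the right both are neutral, O9 holds the former H3, C3 carries no hydrogen, and O6 links C7 to O9.

B: Now the skeleton around those atoms.

A: The molecule has two rings of five atoms each, with two oxygens in every ring. C3 is a member of one ring, and C7 carries the other ring as a substituent. That second ring keeps the hydrogen on its ring carbon on both sides of the drawing. Read along the bonds, C3, C7, O6 and O9 form a chain, with H3 on C3 at one end and O9 at the other.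

B: So H3 moves from one end of that chain to the other. Name the step.

A: The step drawn here, read from left to right, is a 1,4-shift of a hydrogen from the syn alkyl group of a carbonyl oxide to its end oxygen.

B: Settle the terms before any number comes in.

A: In what comes, read every energy as electronic energy at B3LYP-D3(BJ)/def2-SVP in the gas phase unless the sentence names something else, and every barrier as measured from the minimum at the reactant end of the path. For the bonds, bond orders are Wiberg bond orders in the IAO basis.

B: Then look at H3 and its two neighbours, C3 and O9, on the climb.

A: Once 23% of the stretch of the path in which the bonds change lies behind, the electronic energy at B3LYP-D3(BJ)/def2-SVP in the gas phase has come to 12.6 kcal/mol above the minimum at the reactant end of the path; H3-O9 measures 1.70 Å (bond order 0.12), H3-C3 measures 1.14 Å (0.77).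

B: Where does the transition state lie?

A: The transition state lies at 49% of the stretch of the path in which the bonds change. Early or late is judged here by the bond orders: on average the two forming and breaking bonds have come 51% of their way at the transition state (early under 40%, late over 60%), which makes it central; the place on the way, in per cent of the stretch, is a second measure.

B: And how high does it stand?

A: The calculation finds a 22.7 kcal/mol barrier above the minimum at the reactant end of the path, in electronic energy at B3LYP-D3(BJ)/def2-SVP in the gas phase. Beside it stands a 22.3 kcal/mol barrier above the minimum at the reactant end of the path, in electronic energy at ωB97M-V/def2-TZVP//B3LYP-D3(BJ)/def2-SVP in the gas phase.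

B: Now H3 once more, with O9 and C3, beyond the transition state.

A: Once 94% of the stretch of the path in which the bonds change lies behind, the electronic energy at B3LYP-D3(BJ)/def2-SVP in the gas phase has come to 9.1 kcal/mol above the minimum at the reactant end of the path; H3-O9 measures 1.00 Å (bond order 0.78), H3-C3 measures 1.87 Å (0.07). From the point at 94% of that stretch the energy has 39.0 kcal/mol yet to fall to the minimum at the product end of the path. For the step as drawn, the calculation arrives at a -29.9 kcal/mol reaction energy between the minima at the two ends of the path, in electronic energy at B3LYP-D3(BJ)/def2-SVP in the gas phase.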